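`CC(=O)[C:4]#[N+:3][S-:2].c1csc([CH:6]=[O:8])c1`

Which groups sit at the reacting atoms? On the left, an acetyl group is bonded to C4 at one end of the chain C4, N3, S2, and a thiophene ring carries the aldehyde carbon C6: `CC(=O)[C:4]#[N+:3][S-:2].c1csc([CH:6]=[O:8])c1>>CC(=O)[C:4]1=[N:3][S:2][O:8][C@@H:6]1c1cccs1`.

The step drawn here, read from left to right, is a 1,3-dipolar cycloaddition of a nitrile sulfide to a carbonyl group. This way round is one of two ways in which these two partners could add; calculation alone does not settle which way such partners take in an experiment.

What is each molecule on the two sides? The left-hand nitrile sulfide, `CC(=O)[C:4]#[N+:3][S-:2]`, has a triple bond C4-N3, a formal positive charge on N3 and a formal negative charge on S2. Beside it stands the aldehyde `[O:8]=[CH:6]c1cccs1`, with a double bond C6-O8. The right-hand side is one molecule, `CC(=O)[C:4]1=[N:3][S:2][O:8][C@@H:6]1c1cccs1`, with a five-membered ring of C4, N3, S2, O8 and C6, and it has no formal charges.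

Which bonds are new? Two bonds form: C4-C6 joins the nitrile sulfide's carbon to the aldehyde carbon, and S2-O8 joins its sulfur to the aldehyde oxygen.

Which bonds are gone? None breaks outright as drawn. C4-N3 is triple on the left and double on the right, and C6-O8 drops to a single bond.

What is new at C6? With the thiophene ring on it, C6 is a stereocentre in the product, drawn in one configuration.

Throughout this class two molecules become one; a single level serves throughout, B3LYP-D3(BJ)/def2-SVP in the gas phase, for geometries and harmonic frequencies too; a reaction energy here is the product side's energy less the reactant side's, taken between the separate, relaxed molecules of the two sides. The correction of this step is +2.9 kcal/mol: its reaction energy is -15.6 kcal/mol in electronic energy and -12.7 kcal/mol with zero-point energy.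

Every vibration keeps some energy even at absolute zero, its zero-point energy; one molecule made from two has more vibrations than the two had together. Class aside, over 22,029 computed steps in which two molecules become one, none larger than 28 non-hydrogen atoms, the middle one of the corrections is +4.5 kcal/mol; four in five stay between +3.4 kcal/mol and +5.6 kcal/mol; where no class is known, add 4.5 kcal/mol to the electronic reaction energy and keep a margin of 1.1 kcal/mol. That count is mostly of cycloadditions, though, and a whole class of any kind can lie outside its margin.

Set apart as this class, 63 counted steps show a median correction of +3.7 kcal/mol, with +3.1 kcal/mol to +4.6 kcal/mol for four in five; this step lies under that range. For a further step of the class: add 3.7 kcal/mol to its electronic reaction energy to obtain the one with zero-point energy; margin 0.9 kcal/mol, as far as that range reaches from the median; neither margin says how accurate a reaction energy is at this level: each measures the spread of the correction.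

Worked on this step, the rule by the count of molecules gives -11.1 kcal/mol; computed: -12.7 kcal/mol; 1.6 kcal/mol apart, outside the count's margin of 1.1 kcal/mol. Worked with the class's median, -15.6 kcal/mol plus 3.7 kcal/mol comes to -11.9 kcal/mol, 0.8 kcal/mol from the computed -12.7 kcal/mol, inside the class's margin of 0.9 kcal/mol; of the two the class's rule lands nearer; a step beyond the end of the class's range that lies nearer the median can still lie inside the class's margin, which is that range's longer side. For steps much like this one the more reliable ωB97M-V/def2-TZVP puts the electronic reaction energy about 12 kcal/mol lower than B3LYP-D3(BJ)/def2-SVP does, which would make it about -28 kcal/mol for this step.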